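`CC(=O)[N-:1][N+:7](C)=[CH2:4].COC(=O)O[CH:6]=[CH2:9]`

What happens to C4, C9, N1 and C6 in `CC(=O)[N-:1][N+:7](C)=[CH2:4].COC(=O)O[CH:6]=[CH2:9]>>COC(=O)O[C@H:6]1[N:1](C(C)=O)[N:7](C)[CH2:4][CH2:9]1`: which bonds have to be made between them, and which have to be broken?

As drawn, from left to right, this step is a 1,3-dipolar cycloaddition of an azomethine imine to an alkene.

C4-C9 and N1-C6 are the two bonds to make. No bond breaks outright: C4-N7 drops to a single bond, and C9-C6 drops to a single bond as well. Now look at the atoms themselves. One molecule, `[CH2:4]=[N+:7](C)[N-:1]C(C)=O`, has a negative formal charge on N1 and a positive formal charge on N7. N1 bears the acetyl group. N7 bears a methyl group and is double-bonded to C4, a methylene end. The other molecule, `[CH2:9]=[CH:6]OC(=O)OC`, is methyl vinyl carbonate: C9 is its methylene end, and C6 carries one hydrogen and the oxygen of the methoxycarbonyloxy group. The product, `COC(=O)O[C@@H:6]1[CH2:9][CH2:4][N:7](C)[N:1]1C(C)=O`, carries no formal charges, and its five-membered ring is made up of N1, N7, C4, C9 and C6. In that ring C6 holds the hydrogen, the carbonate oxygen, C9 and N1, and it is drawn with a defined configuration.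

No structure was relaxed in a solvent model: each such model acts on the gas-phase geometries as they are; the level is B3LYP-D3(BJ)/def2-SVP throughout, and the kind of energy is electronic; each barrier stands above the separated molecules. This step's barrier stands at 3.8 kcal/mol in the gas phase and at 6.7 kcal/mol in a conductor-like polarizable continuum model of acetonitrile; the shift with the change of medium is +2.9 kcal/mol. In the class as counted, 221 steps, the shifts centre on a median of +3.0 kcal/mol, with eight of ten inside +1.4 kcal/mol to +5.1 kcal/mol; this step is one of the counted; it lies within that span. Turning to a further step of this class, to get the barrier in the conductor-like model of acetonitrile, add 3.0 kcal/mol to the one in the gas phase; the margin that goes with the estimate is 2.1 kcal/mol, the farthest that the span runs from its median; the margin takes up the spread of the shift: how near a continuum model comes to a real solvent is another matter; the margin of this class is larger than half of its median shift (2.1 kcal/mol against 3.0 kcal/mol): in eight of ten counted steps the barrier shifts the same way, by +1.4 kcal/mol at one end and +5.1 kcal/mol at the other. Worked through for this step, 3.8 kcal/mol plus 3.0 kcal/mol equals 6.8 kcal/mol; computed in the conductor-like model of acetonitrile, the barrier is 6.7 kcal/mol, so that 0.1 kcal/mol lies between the two, inside the margin; the barrier in the gas phase, left as it is, lies 2.9 kcal/mol from the value computed in the conductor-like model of acetonitrile.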